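Start with me at the atoms that react, here in the reaction as drawn: `Clc1ccc(-c2ccc[c:9]([N+:1]#[C-:2])c2)cc1>>Clc1ccc(-c2ccc[c:9]([C:2]#[N:1])c2)cc1`. The step drawn here, read from left to right, is a rearrangement of an isocyanide to a nitrile.

What sits at C9? It is a carbon of a six-membered benzene ring, and two ring carbons flank it, each bearing a hydrogen. Beyond one of those neighbours stands the ring carbon that carries a second benzene ring through a single bond, in the position meta to C9. And that second ring, what does it bear? You find one chlorine on it, para to the link between the two rings.

Now take the left side, an isocyanide. Here the outside partner of C9 is N1. You see N1 bound to C9 and, by a triple bond, to C2, with a formal positive charge on N1 and a formal negative charge on C2. What else does C2 carry? Nothing: it is the terminal atom of the group, and N1 is its only partner.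

What do you see on the right side? A nitrile, with the cyano group on the ring. Here the outside partner of C9 is C2. You see C2 bound to C9 and, by a triple bond, to N1, which is now the terminal atom. Neither of the two atoms bears a formal charge in this molecule.

Which bonds change? There are two, and they share C9: C9-C2 forms, a new bond on the product side, and C9-N1 breaks, a bond found on the reactant side alone.

Only the level of the energy changes: the geometries are those of B3LYP-D3(BJ)/def2-SVP; electronic energies in the gas phase are used throughout; reaction energies are differences between the reactant and the product, each at its lowest located minimum. From B3LYP-D3(BJ)/def2-SVP to B3LYP-D3(BJ)/def2-TZVP this step's reaction energy goes from -19.2 kcal/mol to -20.8 kcal/mol; the shift is -1.6 kcal/mol. Over 192 counted steps of this class, the same change of level shifts the reaction energy by -1.6 kcal/mol in the median, by -1.7 kcal/mol to -1.3 kcal/mol in eight of ten; this step is among those counted and lies inside that span. Given a further step of the class, the class's rule gives its reaction energy at B3LYP-D3(BJ)/def2-TZVP as the one at B3LYP-D3(BJ)/def2-SVP less 1.6 kcal/mol, give or take 0.3 kcal/mol (how far the span above reaches from its median); the margin is on the shift between the two levels alone, not on how accurate either level is. Worked on this step, -19.2 kcal/mol less 1.6 kcal/mol makes -20.8 kcal/mol: the value at B3LYP-D3(BJ)/def2-TZVP, to the tenth.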